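A: The forecaster saw the structures, the two bonds that break, the level and the medium, and it saw no number from the calculation. Here is the step as it was drawn: `COC(=O)[C@]1(OC(C)=O)C[C@@H:6]2[CH:1]=[CH:3][C@H:2]1[C:8](=O)[O:5]2>>O=[C:8]=[O:5].COC(=O)[C@]1(OC(C)=O)C[CH:6]=[CH:1][CH:3]=[CH:2]1`.

B: Read the left side for me. What is joined to what?

A: A six-membered carbon ring carries the ester group and the acetoxy group on one quaternary carbon. That carbon is bonded to C2 and to a methylene, and the methylene is bonded to C6. Between C6 and C2 runs the C1-C3 double bond. C8 and O5 bridge the ring: C8 is a carbonyl carbon bonded to C2, and O5 links C8 to C6.

B: And the right side?

A: C2-C8 and C6-O5 break, so C8 leaves with O5 and its carbonyl oxygen as carbon dioxide. In the ring left behind, C2-C3 and C1-C6 rise to double bonds, and C3-C1 drops to a single bond, while in the carbon dioxide C8-O5 rises to a double bond. The step drawn here, read from left to right, is a retro-Diels-Alder loss of carbon dioxide from the bicyclic adduct of a 2-pyrone and an alkene.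

B: With only that in hand, what did the forecaster make of the two breaking bonds?

A: The forecaster reasoned that they would stretch unequally. It reasoned that stretching C6-O5 would move electron density onto O5, and that the carbonyl on C8 could take it up. The ring side should then take on cationic character, stabilized by the developing diene. Lengthening C2-C8 would instead put negative charge on the ring, and the forecaster judged that fragment to be less stabilized. The forecaster expected C6-O5 to be the more stretched of the two at the transition state.

B: What about the height of the barrier and the look of the transition state?

A: The forecaster reasoned that the step would need heating. It expected the ester and acetoxy groups to bring the barrier down somewhat. It judged that the transition state would be central, with both bonds already stretched.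

B: Now the calculation. Start with the carbon-carbon bond.

A: The path opens with a C2-C8 distance of 1.53 Å at the reactant end of the path and arrives at a C2-C8 distance of 1.80 Å at the transition state. The forecast of 2.08 Å for C2-C8 came out 0.28 Å too long.

B: And the carbon-oxygen bond?

A: Here the calculation has a C6-O5 distance of 1.45 Å at the reactant end of the path, then a C6-O5 distance of 2.18 Å at the transition state. The forecast of 2.22 Å for C6-O5 came out 0.04 Å too long, which counts as a hit.

B: How far has each bond come at that point?

A: Bond orders are Wiberg bond orders in the IAO basis and charges are IAO charges, at B3LYP-D3(BJ)/def2-SVP. The saddle structure has C2-C8 with a bond order of 0.58 at the transition state and C6-O5 with a bond order of 0.28. C2-C8 has made 37% of its change in bond order, and C6-O5 has made 69% of its change in bond order. The two breaking bonds have made 53% of their change in bond order on average. The blind forecast that the transition state would be central holds: the transition state is central.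

B: Which bond moves first, and does the path pause anywhere?

A: Along the path C6-O5 changes before C2-C8, and the path runs in one stage. In the ring, the optimised structure has C2-C3 with a bond order of 1.25 at the transition state, C1-C6 with a bond order of 1.41 and C3-C1 with a bond order of 1.48.

B: That leaves the energies. How high is the climb?

A: Unless something else is named, an energy here is a free energy (low modes after Grimme, 1 atm) at ωB97M-V/def2-TZVP on geometries from B3LYP-D3(BJ)/def2-SVP in the gas phase, and a barrier is counted from the reactant at its lowest located minimum. The balance of the whole step is a -16.9 kcal/mol reaction energy in free energy (low modes after Grimme, 1 atm) between the separate, relaxed molecules of the two sides at ωB97M-V/def2-TZVP//B3LYP-D3(BJ)/def2-SVP in the gas phase. For the climb itself, the calculation gives a 34.1 kcal/mol barrier in free energy (low modes after Grimme, 1 atm) above the reactant at its lowest located minimum at ωB97M-V/def2-TZVP//B3LYP-D3(BJ)/def2-SVP in the gas phase. The blind forecast of 27.0 kcal/mol for the barrier in free energy (low modes after Grimme, 1 atm) above the reactant at its lowest located minimum at ωB97M-V/def2-TZVP//B3LYP-D3(BJ)/def2-SVP in the gas phase came out 7.1 kcal/mol too low.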